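The bonds that change can be read from the labelled reaction `[n:3]1[n:1][cH:6][n:7]([CH3:2])[cH:8]1>>[N:3]1=[N:1][C@H:6]([CH3:2])[N:7]=[CH:8]1`. As drawn, the reactant is a five-membered ring of three nitrogens and two carbons with a methyl group on a ring nitrogen; in the product the methyl group sits on the neighbouring ring carbon, which also carries a hydrogen. C2-C6 forms and C2-N7 breaks.

Reactant end of the path, transition state, product end: in that order, the Wiberg orders (IAO basis, at B3LYP-D3(BJ)/def2-SVP) of the bonds that change: C2-C6 0.00, 0.44, 0.98; C2-N7 0.99, 0.44, 0.01; N7-C8 1.21, 1.37, 1.86; N1-C6 1.62, 1.40, 0.98; N3-N1 1.25, 1.39, 1.87; C8-N3 1.62, 1.47, 1.05. The synchronicity at the transition state is 0.88: it is counted only over the bonds that form or break (C2-C6 and C2-N7), not over those that only change their order, and 1 would mean that all of them have gone through the same share of their change in bond order. The transition state has a single imaginary frequency of 752i cm-1; of the stretching of the two forming and breaking bonds in that mode C2-N7 makes up the largest share, 58%.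

The IAO charges on the labelled atoms, at B3LYP-D3(BJ)/def2-SVP, in e, again at the reactant end of the path, the transition state and the product end: C2 -0.28, -0.25, -0.38; N7 -0.09, -0.26, -0.27; C6 0.02, 0.07, 0.06; N1 -0.21, -0.23, -0.11; N3 -0.21, -0.17, -0.14; C8 0.02, 0.00, 0.07. N7 is the ring nitrogen that carries the methyl group in the reactant and stands between the two ring carbons; among the labelled atoms N7 has become more negative by 0.17 e on the way to the transition state, more than any other. Of the whole shift in charge on the labelled atoms about half lies before the transition state. The Wiberg orders of an atom's own changing bonds, summed at the reactant end of the path, then at the transition state, then at the product end: N7 (C2-N7 and N7-C8): 2.20, 1.81, 1.87, with a value at the transition state that is neither its lowest nor its highest by as much as 0.10.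

For the passage of the methyl group from the ring nitrogen N7 to the ring carbon C6 the calculation gives a barrier of 64.7 kcal/mol in electronic energy above the minimum at the reactant end of the path at ωB97M-V/def2-TZVP//B3LYP-D3(BJ)/def2-SVP in the gas phase.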